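The ring of atoms in which the bonds change has five members, and the reaction as drawn carries their labels: `CC(C)(C)[N+:9](=[CH2:4])[O-:2].Br[C:1]#[CH:3]>>CC(C)(C)[N:9]1[CH2:4][CH:3]=[C:1](Br)[O:2]1`. The step drawn here, read from left to right, is a 1,3-dipolar cycloaddition of a nitrone to an alkyne. On the left stand two separate molecules. The nitrone `[CH2:4]=[N+:9]([O-:2])C(C)(C)C` contributes a chain of three atoms, C4, N9 and O2: C4 is a methylene end joined by a double bond to N9, and O2 is joined to N9 by a single bond. N9 carries a formal positive charge and the tert-butyl group, while O2 carries a formal negative charge. The alkyne `[CH:3]#[C:1]Br` contributes two atoms, C1 and C3, joined by a triple bond; C1 bears the bromine and C3 bears a hydrogen. On the right stands one neutral molecule, `CC(C)(C)[N:9]1[CH2:4][CH:3]=[C:1](Br)[O:2]1`, whose ring holds one nitrogen, one oxygen and three carbons. Two bonds form, and none is drawn as broken. C4-C3 closes one side of the ring, joining the methylene end of the nitrone to the hydrogen-bearing alkyne carbon. O2-C1 closes the other side, joining the oxygen to the bromine-bearing carbon. C4-N9 drops to a single bond, and C3-C1 drops to a double bond. The formal charges on N9 and O2 are gone from the drawing of the product. Everything here is at B3LYP-D3(BJ)/def2-SVP in the gas phase, the geometries and harmonic frequencies too; in this class two molecules become one; both reaction energies are taken between the separate, relaxed molecules of the two sides, the reactant side's energy being taken off the product side's. This step's reaction energy: -53.2 kcal/mol in electronic energy, -49.7 kcal/mol with zero-point energy; the correction is +3.5 kcal/mol. Zero-point energy is what vibrations hold even at absolute zero; two molecules end as one, so free motion has turned into further vibrations, and the product side holds more zero-point energy. Taking every class together, over 22,029 computed steps in which two molecules become one, none larger than 28 non-hydrogen atoms, +4.5 kcal/mol is the median correction, and from +3.4 kcal/mol to +5.6 kcal/mol lie four in five; where no class is known, add 4.5 kcal/mol to the electronic reaction energy and keep a margin of 1.1 kcal/mol. That count is mostly of cycloadditions, though, and a whole class of any kind can lie outside its margin. In this class by itself 424 steps are counted: a median correction of +3.9 kcal/mol, with four in five from +3.3 kcal/mol to +4.3 kcal/mol; this step lies inside that range. To estimate the reaction energy with zero-point energy of a further step of this class, add 3.9 kcal/mol to its electronic reaction energy and allow 0.6 kcal/mol, as far as that range reaches from the median; what the margin covers is the correction's spread, not the error of a reaction energy. The coarser rule, worked on this step, gives -48.7 kcal/mol where the calculation has -49.7 kcal/mol: 1.0 kcal/mol apart, inside the coarser rule's margin of 1.1 kcal/mol. The class's rule yields -53.2 kcal/mol plus 3.9 kcal/mol, that is -49.3 kcal/mol, and leaves 0.4 kcal/mol to the computed -49.7 kcal/mol: inside the class's margin of 0.6 kcal/mol; of the two the class's rule lands nearer.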